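The bonds to be made and broken are named by the atom labels of the reaction as drawn: `CC[C:8]#[N+:7][CH2-:1].CCS[CH:9]=[CH2:2]>>CCS[C@H:9]1[C:8](CC)=[N:7][CH2:1][CH2:2]1`. As drawn, from left to right, this step is a 1,3-dipolar cycloaddition of a nitrile ylide to an alkene. C8-C9 and C1-C2 are the two new bonds on the product side. No link between two atoms is gone outright as drawn. C9-C2, the double bond of the alkene, drops to a single bond. The carbon-nitrogen triple bond of the ylide appears as a double bond in the product, between the same two atoms. The ylide is a chain of three atoms, C1, N7 and C8. C1 is a methylene end with a formal negative charge, N7 carries a formal positive charge, and C8 bears an ethyl group. The alkene is ethyl vinyl sulfide. C2 is its methylene end, and C9 carries one hydrogen and the sulfur of an ethylthio group. The product is a cyclic imine and a thioether, and it carries no formal charge. Its ring has five members, four carbons and one nitrogen. In the product, C1 and C2 are methylene groups, C8 is the imine carbon, and C9 is a stereocentre drawn in one configuration. The geometries come from B3LYP-D3(BJ)/def2-SVP and stay the same at both levels; a reaction energy is the difference between the separate, relaxed molecules of the two sides; the comparison is of electronic energies in the gas phase. At B3LYP-D3(BJ)/def2-SVP this step's reaction energy is -72.1 kcal/mol; at ωB97M-V/def2-TZVP it is -77.5 kcal/mol; the shift is -5.4 kcal/mol. Over 262 counted steps of this class, the median shift is -6.6 kcal/mol and eight of ten fall between -7.9 kcal/mol and -5.8 kcal/mol; this step is among those counted and lies over that span. For a further step of this class, its reaction energy at B3LYP-D3(BJ)/def2-SVP less 6.6 kcal/mol stands for the one at ωB97M-V/def2-TZVP, with a margin of 1.3 kcal/mol (how far that span reaches from its median); what the margin covers is the shift's spread among the counted steps, not the error of either level. Applied to this step, the rule turns -72.1 kcal/mol into -78.7 kcal/mol (less 6.6 kcal/mol); the calculation at ωB97M-V/def2-TZVP has -77.5 kcal/mol; the difference, 1.2 kcal/mol, is inside the margin; since the margin is the span's longer side, a step beyond the end nearer the median can still lie inside it.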